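`C=C/[CH:7]=[CH:9]\[CH:2]=[CH:3]/[CH2:5]c1ccc(F)cc1>>C=C[CH2:7]/[CH:9]=[CH:2]\[CH:3]=[CH:5]\c1ccc(F)cc1`

`C=C/[CH:7]=[CH:9]\[CH:2]=[CH:3]/[CH2:5]OC(C)(C)C>>C=C[CH2:7]/[CH:9]=[CH:2]\[CH:3]=[CH:5]\OC(C)(C)C`

Taken from left to right as drawn, the one reaction is a [1,5]-sigmatropic hydrogen shift and so is the other.

Both reactions are built on the same seven-carbon chain with three double bonds, and the same named atoms carry the change. On the left-hand side of each reaction stands a triene whose chain ends in a vinyl group at C7 and in a saturated carbon, C5, at the other end; C5 holds H5, a second hydrogen and the group. On the right-hand side stands an isomer in which the saturated carbon is C7, holding H5 and a second hydrogen between the vinyl group and C9. H5-C7 is the new bond, and H5-C5 is lost. C5-C3 and C2-C9 each rises to a double bond; C3-C2 and C9-C7 each drops to a single bond.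

The one group that is changed stands on C5. In the 4-fluorophenyl member it is a benzene ring, joined to C5 through a ring carbon, with fluorine on the ring carbon opposite. In the tert-butoxy member it is an oxygen joined to C5 and carrying a tert-butyl group. C5 is an atom whose bonds change, and the group sits directly on it on both sides: on the saturated chain end on the left, on a carbon of the C5-C3 double bond on the right.

Reactants and products keep the structures optimised at B3LYP-D3(BJ)/def2-SVP, where their harmonic frequencies are computed as well; a reaction energy is, for both members, the difference between the reactant and the product, each at its lowest located minimum, left-hand side subtracted from right-hand side; lower means further towards the negative; at 1.0 kcal/mol or less apart, two reaction energies are too close to call; neither the level nor the medium changes: each number is a reaction energy at B3LYP-D3(BJ)/def2-SVP in the gas phase; a molecule's zero-point-corrected energy takes in, beside the electronic energy, the energy that its harmonic vibrations keep at absolute zero.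

Taken in electronic energy, the reaction energy is 0.8 kcal/mol in the 4-fluorophenyl member's case and -0.9 kcal/mol in the tert-butoxy member's: a difference of 1.7 kcal/mol, and the tert-butoxy member lies lower.

The reaction energies in the zero-point-corrected energy are 0.5 kcal/mol (the 4-fluorophenyl member) and -1.5 kcal/mol (the tert-butoxy member); the two differ by 2.0 kcal/mol, with the tert-butoxy member the lower.

The difference, the tert-butoxy member's reaction energy less the 4-fluorophenyl member's, is itself a reaction energy: that of a formal exchange, the tert-butoxy member's reaction run forwards and the 4-fluorophenyl member's run backwards.

The shifts from electronic energy to the zero-point-corrected energy are -0.3 kcal/mol (the 4-fluorophenyl member) and -0.6 kcal/mol (the tert-butoxy member); the difference reads -1.7 kcal/mol in electronic energy and -2.0 kcal/mol in the zero-point-corrected energy and so changes by 0.3 kcal/mol.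

For 146 pairs from 105 reactions of the class, one reaction energy shifts by 0.2 kcal/mol and a pair's difference by 0.1 kcal/mol (median sizes); in eight pairs out of ten the difference changes by 0.2 kcal/mol at most; ranking is possible in electronic energy for 81 pairs: in the zero-point-corrected energy the ranking comes out the same in 74, opposite in none, too close to call in 7; that count includes this pair.

Given a further pair from this class, the difference in electronic energy serves as the estimate in the zero-point-corrected energy, to within 0.2 kcal/mol eight times out of ten; the ranking is kept in 74 of 81 ranked pairs; single reaction energies are shifted at least twice as much, 0.2 kcal/mol against 0.1 kcal/mol in the median; the accuracy of the harmonic treatment is not what these counts test.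

For this pair the rule is off by 0.3 kcal/mol, a miss outside the 0.2 kcal/mol that covers eight pairs in ten; and the tert-butoxy member keeps the lower reaction energy from electronic energy to the zero-point-corrected energy.

How often such an estimate holds was counted on some computed cases of the class; for further cases it may hold less often.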